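What is the barrier of this step in two kinds of calculation, where does the difference stand among the steps of its class, and what allowance does a next step of that class need? The reaction as drawn is `C[N:2]=[C:6]=[N:10]c1ncco1.C[C:4](=[O:1])[OH:7]>>C/[N:2]=[C:6](/[NH:10]c1ncco1)[O:1][C:4](C)=[O:7]`. On the left, C6 stands between two nitrogens: N2 bears a methyl group, and N10 bears a five-membered ring with one oxygen and one nitrogen, attached through the ring carbon that lies between those two ring atoms. In the acid, C4 bears a methyl group, the doubly bonded O1 and the hydroxyl oxygen O7, which holds H7. The step drawn here, read from left to right, is an addition of a carboxylic acid to a carbodiimide over a ring of six, giving the O-acylisourea. C6-O1 forms, and C6 of the product bears O1 beside its two nitrogens. The O7-H7 bond breaks and N10-H7 forms, leaving the former H7 on N10, and N10-C6 drops to a single bond. O1-C4 drops to a single bond and C4-O7 rises to a double bond, which makes O7 the carbonyl oxygen of the acyl group on O1. Both barriers are electronic energies in the gas phase, counted from the separated molecules, on geometries from B3LYP-D3(BJ)/def2-SVP. +5.8 kcal/mol: by so much this step's barrier moves from B3LYP-D3(BJ)/def2-SVP, 4.4 kcal/mol, to ωB97M-V/def2-TZVP, 10.2 kcal/mol. In its class the 53 steps computed alike have a median move of +6.5 kcal/mol; the middle eight tenths reach from +5.8 kcal/mol to +7.2 kcal/mol: this step lies at the lower edge of that span. For a next step computed alike, put the ωB97M-V/def2-TZVP barrier at the B3LYP-D3(BJ)/def2-SVP barrier plus the class's median, allowance 0.7 kcal/mol: eight of ten or more of the counted steps lay inside. The bare distance between this step's two barriers is 5.8 kcal/mol; the median puts the sum at 10.9 kcal/mol, a distance of 0.7 kcal/mol: within the allowance. This step is not among the 53 steps counted.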